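Which bonds have to be made and broken between the labelled atoms? You can read them off this reaction: `O=c1o[cH:7][cH:2][cH:5][cH:4]1.CS[C:1]#[C:8]C>>CS[C:1]1=[C:8](C)[C@@H:4]2C(=O)O[C@H:7]1[CH:2]=[CH:5]2`. As drawn, from left to right, this step is a Diels-Alder reaction of a 2-pyrone with an alkyne. Look at the pyrone: a six-membered ring of five carbons and one oxygen, with a carbonyl group on the carbon beside the ring oxygen. The other molecule has a carbon-carbon triple bond with a methylthio group on one end and a methyl group on the other. What must you make? Two new bonds: C4-C8 forms and C7-C1 forms. What must you break? As drawn, no bond is lost outright. Where do the labels sit? C7 carries the ring oxygen and one hydrogen, and C4 carries the carbonyl carbon and one hydrogen. C1 bears the methylthio group, and C8 bears the methyl group. What happens to the bonds between them? C2-C7 drops to a single bond, C4-C5 drops to a single bond, and C5-C2 rises to a double bond. C8-C1 goes from a triple to a double bond. In the product, you find C4 and C7 as bridgeheads joined by three bridges of two atoms each: C1 and C8, C2 and C5, and the carbonyl carbon and the oxygen. The zero of every barrier is the separated molecules; the geometries are those optimised in the gas phase, and a solvent model enters by single-point energies on them; the barriers told here are electronic energies, all at B3LYP-D3(BJ)/def2-SVP. This step has a barrier of 17.9 kcal/mol in the gas phase and one of 19.2 kcal/mol in a conductor-like polarizable continuum model of acetonitrile, a shift of +1.3 kcal/mol with the change of medium. With 389 steps of this class counted, eight of ten shifts lie from +0.4 kcal/mol to +2.2 kcal/mol, around a median of +1.3 kcal/mol; this step, itself counted, lies within that span. When a further step of the class is taken up, add 1.3 kcal/mol to the value in the gas phase, and the result estimates that step's barrier in the conductor-like model of acetonitrile; that estimate has a margin of 0.9 kcal/mol, the farthest that the span runs from its median; the margin is on the shift alone, not on how true the continuum model is; the margin of this class is larger than half of its median shift (0.9 kcal/mol against 1.3 kcal/mol): in eight of ten counted steps the barrier shifts the same way, by +0.4 kcal/mol at one end and +2.2 kcal/mol at the other. For the step at hand, 17.9 kcal/mol plus 1.3 kcal/mol gives 19.2 kcal/mol, the very value computed in the conductor-like model of acetonitrile, to the tenth; without the 1.3 kcal/mol of the rule the gap is 1.3 kcal/mol.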